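Question: in `C=[CH:4][O:3][C:6](=O)[N:5](C)O>>C=[CH:4][N:5](C)O.O=[C:6]=[O:3]`, which bonds change, what does the saddle point look like, and how high is the barrier?

Read the reactant `C=[CH:4][O:3][C:6](=O)[N:5](C)O` as drawn. O3 bridges the vinylic carbon C4 and the carbonyl carbon C6. C6 carries a second, doubly bonded oxygen and the nitrogen N5, and N5 bears a methyl group and a hydroxyl group. C4 is one end of a carbon-carbon double bond. In the products `C=[CH:4][N:5](C)O` and `O=[C:6]=[O:3]`, N5 sits on C4, and C6 and O3 belong to carbon dioxide. N5-C4 forms, C4-O3 breaks and N5-C6 breaks, while C6-O3 rises to a double bond. The reacting atoms C4, O3, C6 and N5 close a ring of four atoms at the transition state.

From the structures alone, the forecaster expected a costly shift of nitrogen onto an unsaturated carbon through a tight ring with poor orbital overlap. The forecaster reasoned that the lone pair on nitrogen would have to give up its conjugation with the carbonyl group and turn toward C4. It thought that the hydroxyl group on nitrogen would ease this a little, and that the double bond at C4 could help to take up the incoming nitrogen. The forecaster judged N5-C6 to be the weaker of the two breaking bonds, since the emerging carbon dioxide should pull O3 and C6 toward each other. It expected both breaking bonds to be strongly stretched, N5-C6 more so. The forecaster argued that nitrogen would need to release its lone pair from C6 so as to bind C4, so that N5-C6 should be the further along.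

The energies are electronic energies at B3LYP-D3/TZVP in the gas phase, each side as the set optimised it, each molecule on its own: the energies and the saddle point come from the RGD1 data set, which assigned the saddle point to this reaction with a trained classifier and reports no path followed from it at a DFT level. Ours are the bond orders (Wiberg, IAO basis) and the IAO charges, at B3LYP-D3(BJ)/def2-SVP on the set's geometries.

The optimised saddle point has lengths of 1.69 Å for N5-C4 and 1.71 Å for C4-O3 and 1.53 Å for N5-C6 at the transition state. For the bond to oxygen, the forecast of 1.85 Å for C4-O3 is 0.14 Å longer than the calculated value and counts as a hit. The forecast of 1.95 Å for N5-C6 is 0.42 Å longer than the calculated value. In bond orders, the bond order of C4-O3 at the transition state, 0.56, is smaller than that of N5-C6, 0.77. The guess that N5-C6 would be the weaker and more stretched of the two does not hold at this saddle point. As shares of the change, C4-O3 has made 42% of its change in bond order at the transition state, and N5-C6 has made 36% of its change in bond order. On these two breaking bonds set side by side: the blind forecast that N5-C6 would be further along than C4-O3 at the transition state has the numbers leaning against it: they put C4-O3 ahead, though not by enough on every measure for a firm call. The new bond comes next: N5-C4 has made 57% of its change in bond order at the transition state. Over the ring, the three forming and breaking bonds have made 45% of their change in bond order on average, and the saddle point is central.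

Now the energies. The calculation finds a barrier above the reactant that comes to 48.8 kcal/mol. Regarding that height, the blind forecast of 68.0 kcal/mol for the barrier lies 19.2 kcal/mol over the calculated value. The two sides differ by a -11.2 kcal/mol reaction energy. The way back has a reverse barrier of 60.0 kcal/mol above the separate products.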